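`COC(=O)C[N+:2](=[CH2:8])[O-:9].CC[C:4](C)=[CH2:5]`

What does the barrier of this cycloaddition do when the ethyl group on C4 of the alkene is replaced by a trifluoromethyl group?

Let us take it slowly and begin with the drawing. The ethyl member is `COC(=O)C[N+:2](=[CH2:8])[O-:9].CC[C:4](C)=[CH2:5]>>CC[C@:4]1(C)[CH2:8][N:2](CC(=O)OC)[O:9][CH2:5]1`. The dipole `[CH2:8]=[N+:2]([O-:9])CC(=O)OC` carries the ester-bearing group on its middle atom N2, and its two ends are C8 and O9. The alkene `[CH2:5]=[C:4](C)CC` has a terminal methylene, C5, and an inner carbon, C4, which bears a methyl group and the ethyl group. In the other member the alkene is `[CH2:5]=[C:4](C)C(F)(F)F`, and C4 bears the same methyl group and a trifluoromethyl group. Two bonds form, C8-C4 and O9-C5, and a ring of five atoms closes, running C4, C8, N2, O9, C5. The group that varies stands directly on C4, one of the atoms where a new bond forms.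

From the structures alone, what might one look for? The forecaster reasoned that an ethyl group would leave the double bond unactivated toward the dipole, with the new bond at C4 as the main cost. The forecaster reasoned that a trifluoromethyl group would draw electron density out of the double bond and make C5 the electron-poor end. O9 should then engage C5 readily, and the frontier orbital match should improve as well. The forecaster judged that the extra size of the group would cost little beside this electronic gain. The forecaster expected the trifluoromethyl member to have the lower barrier and put a figure on the gap between the two.

The level is ωB97M-V/def2-TZVP//B3LYP-D3(BJ)/def2-SVP in the gas phase, the energies are given in electronic energy and a barrier is counted from the separated molecules, unless something else is named. Each member's transition state is the endo one; the exo paths are not compared here. Endo and exo go by the alkene's methyl group here, and not by the group that is varied. The blind forecast that the trifluoromethyl member would have the lower barrier holds: the barrier in electronic energy above the separated molecules at ωB97M-V/def2-TZVP//B3LYP-D3(BJ)/def2-SVP in the gas phase for the trifluoromethyl member, 11.6 kcal/mol, is lower than that for the ethyl member, 17.1 kcal/mol. On the size of the gap, the blind forecast of 3.0 kcal/mol for the gap by which the trifluoromethyl member would lie below the other, both barriers taken in electronic energy above the separated molecules at ωB97M-V/def2-TZVP//B3LYP-D3(BJ)/def2-SVP in the gas phase, came out 2.5 kcal/mol too small. Between the two members, the barrier in electronic energy above the separated molecules at ωB97M-V/def2-TZVP//B3LYP-D3(BJ)/def2-SVP in the gas phase of the trifluoromethyl member lies 5.5 kcal/mol below that of the ethyl member.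

Now for the transition states, one bond at a time. By bond order is meant the Wiberg bond order in the IAO basis, by charge the IAO charge, at B3LYP-D3(BJ)/def2-SVP. The varied group stands on C4. The bond to ask about next is C8-C4. C8-C4 has covered 42% of the way to its product bond order at the transition state of the ethyl member, and C8-C4 has covered 37% of the way to its product bond order at the transition state of the trifluoromethyl member. The atom that carries the group comes next: the charge on C4 at the transition state of the trifluoromethyl member, -0.10 e, is more negative than that at the transition state of the ethyl member, -0.01 e. Turning to the other new bond, at the transition state of the trifluoromethyl member, O9-C5 and C8-C4 are about equally far along. The two members are about the same in the share of its change in bond order that O9-C5 has made, the charge on C8, the charge on O9 and the charge on C5, all at the transition state. As for the place on the path, the transition state is early in both members. At the end of the path, with the ring closed, the reaction energy in electronic energy between the separate, relaxed molecules of the two sides at ωB97M-V/def2-TZVP//B3LYP-D3(BJ)/def2-SVP in the gas phase for the trifluoromethyl member, -36.8 kcal/mol, is lower than that for the ethyl member, -34.8 kcal/mol. Finally, the barrier in electronic energy above the separated molecules at B3LYP-D3(BJ)/def2-SVP in the gas phase for the ethyl member, 10.1 kcal/mol, is higher than that for the trifluoromethyl member, 5.7 kcal/mol.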